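How far does the four-membered ring have to open before the top of the climb is reached?

Start from the drawing: `C[C:9]1=[CH:6][S:2][C@H:7]1c1ccccn1>>C/[C:9]([CH:6]=[S:2])=[CH:7]\c1ccccn1`. As drawn, from left to right, this step is a four-electron ring opening of a 2H-thiete.

The ring holds S2, C6, C9 and C7. C9 carries a methyl group, C6 carries a hydrogen, and C7 carries a hydrogen and a pyridine ring, joined through the carbon next to the ring nitrogen. The one bond that has to break is S2-C7, and as drawn no new connection forms between atoms that were apart. In the drawn product, S2-C6 rises to a double bond, C9-C7 rises to a double bond, and C6-C9 drops to a single bond.

Questions for the saddle point: how long is the breaking bond there, and how far has it come? Where do S2-C6, C9-C7 and C6-C9 stand at that moment? And which end of the breaking bond takes up electrons, the sulfur or C7?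

Length comes first: the optimised structures have S2-C7 measuring 1.90 Å at the reactant end of the path and S2-C7 measuring 2.48 Å at the transition state.

For what comes next, by bond order is meant the Wiberg bond order in the IAO basis, by charge the IAO charge, at B3LYP-D3(BJ)/def2-SVP. The breaking bond shows a bond order of 0.54 for S2-C7 at the transition state, and S2-C7 has made 50% of its change in bond order. Around it the saddle point has a bond order of 1.34 for S2-C6, a bond order of 1.22 for C9-C7 and a bond order of 1.58 for C6-C9. Along the path the bonds change in one stage, and the transition state is central.

Now the electrons. For the sulfur the charges are 0.09 e on S2 at the reactant end of the path, then -0.08 e on S2 at the transition state. The other end of the bond has -0.15 e on C7 at the reactant end of the path, then -0.06 e on C7 at the transition state.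

How high is the saddle point, and where does the step end? For the energies, unless something else is named, an energy here is an electronic energy at ωB97M-V/def2-TZVP on geometries from B3LYP-D3(BJ)/def2-SVP in the gas phase and a barrier is counted from the minimum at the reactant end of the path. The ring opening faces a barrier that comes to 26.4 kcal/mol in electronic energy above the minimum at the reactant end of the path at ωB97M-V/def2-TZVP//B3LYP-D3(BJ)/def2-SVP in the gas phase. For the end of the step, the calculation gives a reaction energy that comes to -1.8 kcal/mol in electronic energy between the minima at the two ends of the path at ωB97M-V/def2-TZVP//B3LYP-D3(BJ)/def2-SVP in the gas phase.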